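The question is which bonds change in the step `C(/c1nnn(CC(N(C[CH:2]=[CH2:5])c2[c:4]cc(cc2Br)F)=O)c1)=C\C(C1N(S(c2c(C=1O)cccc2)(=O)=O)C)=O>>c12ccccc2C(O)=C(C(=O)/C=C/c2cn(CC(=O)N3C[C@@H:2]([CH2:5])[c:4]4cc(F)cc(Br)c43)nn2)N(S1(=O)=O)C` and how high its barrier is.

C4, the aryl carbon with the unpaired electron, has two ring neighbours: one carries hydrogen, the other carries the nitrogen. That nitrogen also carries the carbonyl group of the amide and the allyl group. Bromine stands on the other ring carbon next to the nitrogen-bearing one, and fluorine stands para to the nitrogen. C2 is the inner alkene carbon of the allyl group, bonded to the methylene group on nitrogen, and C5 is the terminal alkene carbon.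

What happens here is an attack of an aryl radical on an allyl group that makes a five-membered ring.

One bond forms, C2-C4, and it closes a ring through C4, the nitrogen-bearing ring carbon, the nitrogen, its methylene group and C2. No bond breaks as drawn. C5-C2 drops to a single bond, and in the product the unpaired electron stands on C5, in a methylene group attached to the ring.

What lengths do C2-C4 and C5-C2 have at the transition state? The transition state shows a C2-C4 distance of 2.29 Å in the transition state, to be set beside a C2-C4 distance of 1.52 Å at the product end. The alkene bond appears with C5-C2 of length 1.32 Å at the reactant end, C5-C2 measuring 1.35 Å at the saddle point and C5-C2 measuring 1.48 Å at the product end of the path.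

What is the barrier, and how do the two sides compare in energy? Throughout, counting starts at the path's first minimum, in gas-phase electronic energy. A neural network potential named OrbMol v2 yielded the structures and energies. The calculation yields a 4.2 kcal/mol barrier for this step. The step comes out with a reaction energy that comes to -32.0 kcal/mol between the two end minima. The path started from one initial conformer. The potential was trained to match ωB97M-V in def2-TZVPD.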